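Five atoms make up the ring in which the bonds change at the transition state of `COC/[C:1](C)=[S+:4]/[O-:2].COC(=O)[CH:6]=[CH2:7]>>COC[C@:1]1(C)[S:4][O:2][CH2:7][C@@H:6]1C(=O)OC`: C1, S4 and O2 come from one molecule, C6 and C7 from the other. One reactant, `COC/[C:1](C)=[S+:4]/[O-:2]`, carries a chain of three atoms: C1 is double-bonded to S4, and S4 is singly bonded to O2. As drawn, S4 bears a positive formal charge and O2 a negative one. C1 also holds a methyl group and a methoxymethyl group, so it has no hydrogen. The other reactant, `[CH2:7]=[CH:6]C(=O)OC`, is methyl acrylate: C6 bears the ester group and one hydrogen, and C7 is the methylene end of the double bond. The two ends of the three-atom chain, C1 and O2, are the atoms that meet this double bond. In this step C1 bonds to C6 and O2 bonds to C7, so the carbon with the ester group ends up beside the carbon with the methyl and methoxymethyl groups, and the methylene end ends up on oxygen. The new single bonds C1-C6 and O2-C7 form in the same step. C1-S4 drops to a single bond, and C6-C7 drops to a single bond. S4-O2 is drawn as a single bond on both sides. Reading the product `COC[C@:1]1(C)[S:4][O:2][CH2:7][C@@H:6]1C(=O)OC` around its ring gives C1, S4, O2, C7, C6 and back to C1: sulfur and oxygen stand side by side in a saturated ring, and the formal charges on S4 and O2 are gone. C1 and C6 are neighbouring stereocentres in the drawing: C1 carries sulfur, C6 and the two alkyl groups, and C6 carries C1, C7, the ester group and hydrogen. The transition state of this step is endo, with the ester carbonyl group s-trans to the reacting C6-C7 double bond. No structure was relaxed in a solvent: each number there rests on single points at the gas-phase geometries and is set against the gas phase; energies are electronic, at B3LYP-D3(BJ)/def2-SVP, the barrier counted from the complex of the two partners; 0.5 kcal/mol or less counts as about the same. The calculation assigns this step a barrier of 16.1 kcal/mol in the gas phase. For acetonitrile, the conductor-like model raises the barrier by 0.6 kcal/mol; SMD raises it by 0.2 kcal/mol: the second counts as about the same as in the gas phase. For toluene, the conductor-like model raises the barrier by 0.3 kcal/mol; SMD raises it by 0.1 kcal/mol: both count as about the same as in the gas phase. Acetonitrile and toluene leave the barrier about where the other does, 0.3 kcal/mol apart, both in the conductor-like model. Charges are IAO charges. The labelled atoms are C1, S4 and O2 of the sulfur-bearing reactant and C6 and C7 of the acrylate, and at them C1-C6 and O2-C7 form while C1-S4 and C6-C7 drop to single bonds. The labelled atoms bear 0.49 e less charge, whatever its sign, at the transition state than at the reactant end of the path. Take 100 steps computed alike whose labelled atoms bear over 0.10 e less charge, signs aside, at the transition state: acetonitrile in the conductor-like model lowers the barrier in 31 of them, leaves it about the same in 35 and raises it in 34; this step is among the 34 with the higher barrier; in SMD acetonitrile leaves this step's barrier about the same. The def2-SVP basis is too small for the bonds of oxidised sulfur. With the geometries unchanged, a better level, ωB97M-V/def2-TZVP, gives this step a gas-phase barrier of 24.0 kcal/mol.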